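`C[c:8]1[n:9][n:11][cH:10][n:7][n:1]1.CC(C)(C)[C:4]#[CH:3]`

To make C8-C3 and C10-C4 in `C[c:8]1[n:9][n:11][cH:10][n:7][n:1]1.CC(C)(C)[C:4]#[CH:3]>>CC(C)(C)[C:4]1=[CH:3][C@@:8]2(C)[N:9]=[N:11][C@@H:10]1[N:7]=[N:1]2`, which other bonds have to change, and what do the two sides look like?

As drawn, from left to right, this step is a Diels-Alder reaction of an azine with an alkyne.

Take the molecules one at a time. One reactant is a methyl-substituted tetrazine, a six-membered ring of four nitrogens and two carbons. Going round it, C8 carries the methyl group and is bonded to N9 and N1, while C10 carries a hydrogen and is bonded to N11 and N7. The other reactant is tert-butylacetylene, a terminal alkyne: C3 carries a hydrogen, C4 carries the tert-butyl group, and a triple bond joins the two.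

On the product side stands one bicyclic molecule, `CC(C)(C)[C:4]1=[CH:3][C@:8]2(C)[N:1]=[N:7][C@H:10]1[N:11]=[N:9]2`. C8 and C10 are its bridgeheads, linked by three bridges of two atoms each: N9 and N11, N1 and N7, C3 and C4.

Two bonds form, and they join the ends of the alkyne to the two ring carbons: C8-C3 and C10-C4. As drawn, no bond breaks outright. C8-N1, C8-N9, N7-C10 and N11-C10 each drops to a single bond. N1-N7 and N9-N11 each rises to a double bond. C3-C4 drops to a double bond.

One set of geometries, optimised at B3LYP-D3(BJ)/def2-SVP, serves both levels; the energies are electronic, in the gas phase; each reaction energy is taken between the separate, relaxed molecules of the two sides.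

From B3LYP-D3(BJ)/def2-SVP to B3LYP-D3(BJ)/def2-TZVP this step's reaction energy goes from -40.6 kcal/mol to -35.2 kcal/mol: the reaction energy shifts by +5.4 kcal/mol.

In this class, with 182 steps counted, the shift has its median at +5.2 kcal/mol; +4.1 kcal/mol to +6.1 kcal/mol holds eight of ten; this step, one of those counted, lies inside that span.

For a further step of this class, add 5.2 kcal/mol to the value at B3LYP-D3(BJ)/def2-SVP, and the result estimates that step's reaction energy at B3LYP-D3(BJ)/def2-TZVP, give or take 1.1 kcal/mol, as far as that span reaches from the median; what the margin covers is the shift's spread among the counted steps, not the error of either level.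

Applied to this step, the rule turns -40.6 kcal/mol into -35.4 kcal/mol (plus 5.2 kcal/mol), against -35.2 kcal/mol at B3LYP-D3(BJ)/def2-TZVP, 0.2 kcal/mol away, inside the margin; without the median shift the two values lie 5.4 kcal/mol apart.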